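`C=C[N:1]=[N+:5]=[N-:8].CS(=O)(=O)[C:4](C)=[CH2:6]>>C=C[N:1]1[N:5]=[N:8][C@@:4](C)(S(C)(=O)=O)[CH2:6]1`

`C=C[N:1]=[N+:5]=[N-:8].CO[C:4](C)=[CH2:6]>>C=C[N:1]1[N:5]=[N:8][C@@:4](C)(OC)[CH2:6]1`

As drawn, from left to right, either reaction is a 1,3-dipolar cycloaddition of an azide to an alkene.

The methylsulfonyl member and the methoxy member share one azide and one set of bond changes. The azide is a chain of three nitrogens, N1, N5 and N8, with a vinyl group on N1; this vinyl group stands outside the reacting atoms and is carried through unchanged. The partner in each case is an alkene in which a terminal methylene carbon, C6, is doubly bonded to C4, and C4 bears a methyl group. Two bonds form: N1-C6 and N8-C4. The C6-C4 bond drops to a single bond, as does the N1-N5 bond; no bond breaks outright. The one change between the two reactions is the second substituent on C4. In the methylsulfonyl member this is a methylsulfonyl group, attached to C4 through sulfur; in the methoxy member it is a methoxy group, attached to C4 through oxygen. In each member, that group stands directly on an atom that takes one of the new bonds. Each product is a triazoline: a ring of five atoms, N1, N5, N8, C4 and C6, with a double bond between N5 and N8, the vinyl group on N1, and C4 a stereocentre carrying the methyl group and the varied group.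

The kind of energy and the medium stay the same throughout: electronic energy, in the gas phase; no structure is optimised anew for either level: the geometries are those of B3LYP-D3(BJ)/def2-SVP; both members' barriers are counted from the separated molecules; at 1.0 kcal/mol or less a gap counts as too close to call. The methylsulfonyl member comes to a barrier of 11.7 kcal/mol at B3LYP-D3(BJ)/def2-SVP, the methoxy member to one of 20.3 kcal/mol; the gap is 8.6 kcal/mol, and the lower barrier is the methylsulfonyl member's. For the methylsulfonyl member the barrier at ωB97M-V/def2-TZVP is 19.0 kcal/mol, for the methoxy member it is 27.7 kcal/mol, a gap of 8.7 kcal/mol with the methylsulfonyl member as the lower. Set against B3LYP-D3(BJ)/def2-SVP, ωB97M-V/def2-TZVP moves the methylsulfonyl member's barrier by +7.3 kcal/mol and the methoxy member's by +7.4 kcal/mol: the gap (the methoxy member's barrier less the methylsulfonyl member's) goes from +8.6 kcal/mol to +8.7 kcal/mol and so moves by 0.1 kcal/mol. With 648 pairs of 640 reactions of this class counted, a barrier's move has a median size of 6.3 kcal/mol, a gap's move one of 0.4 kcal/mol, and eight of ten gaps move by no more than 0.8 kcal/mol; the order that is called at B3LYP-D3(BJ)/def2-SVP, in 382 pairs, stands at ωB97M-V/def2-TZVP in 328, is turned round in none and is too close to call in 54; the count takes in this pair too. As for a further pair of this class, carry the gap over from B3LYP-D3(BJ)/def2-SVP to ωB97M-V/def2-TZVP unchanged and allow 0.8 kcal/mol, which covers eight cases of ten; against a gap's 0.4 kcal/mol, a barrier's own median move is 6.3 kcal/mol: twice as much or more; how true either level is lies outside these numbers. With 0.1 kcal/mol, the move of this pair's gap lies within the allowance of 0.8 kcal/mol; the pair's order holds: the methylsulfonyl member has the lower barrier at B3LYP-D3(BJ)/def2-SVP and at ωB97M-V/def2-TZVP.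

How often such an estimate holds was counted on some computed cases of the class; for further cases it may hold less often.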